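Read as drawn, the open chain `COC(OC)/[CH:3]=[CH:5]/[CH:2]=[CH:1]\[CH:8]=[CH2:4]` bears one substituent on its run of six conjugated carbons: a dimethoxymethyl group, attached to C3. That group is a carbon holding two methoxy groups and one hydrogen, and it is joined to C3 by a carbon-carbon single bond, which places its two oxygens two bonds from C3. C3 carries one hydrogen and is double-bonded to C5, with the dimethoxymethyl group and C2 drawn trans across that bond. Along the chain stand C2 and C1, each with one hydrogen and joined by the central double bond, across which C5 and C8 are drawn cis. C8 carries one hydrogen and is double-bonded to C4, a methylene end with no substituent. Of the two chain ends, C3 therefore bears the group and C4 bears only hydrogens. The step as drawn runs `COC(OC)/[CH:3]=[CH:5]/[CH:2]=[CH:1]\[CH:8]=[CH2:4]>>COC(OC)[C@@H:3]1[CH2:4][CH:8]=[CH:1][CH:2]=[CH:5]1`. As drawn, from left to right, this step is a 6 pi electrocyclic ring closure.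

The product `COC(OC)[C@H:3]1[CH:5]=[CH:2][CH:1]=[CH:8][CH2:4]1` is a cyclohexadiene, a six-membered carbon ring that runs through C3, C4, C8, C1, C2 and C5 and back to C3. C4-C3 is the one bond that forms, and it joins the two ends of the chain, so the ring closes. No bond breaks outright: the other five changes are changes of bond order along the chain. C5-C3 drops to a single bond. C4-C8 drops to a single bond. C1-C2 drops to a single bond. C8-C1 rises to a double bond. C2-C5 rises to a double bond. The three double bonds of the chain thus give way to two in the ring, and the new carbon-carbon bond closes the loop. C3 changes from a doubly bonded carbon to a ring carbon with four single bonds: to C4, to C5, to the dimethoxymethyl carbon and to its hydrogen. It is drawn as a stereocentre in the product. The dimethoxymethyl group stays on C3, outside the ring, with its carbon-oxygen bonds unchanged. C4 becomes a ring methylene carbon bonded to C3 and C8.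

How far a bond has come means the share that it has made of its change in Wiberg bond order between the path's two ends; energies are electronic, at B3LYP-D3(BJ)/def2-SVP, in the gas phase, counted from the minimum at the reactant end of the path. 20.3 kcal/mol is the barrier, -21.8 kcal/mol the reaction energy. The saddle point has C4-C3 at 2.26 Å (bond order 0.42). There the forming bond has come 42% of its way; in its class, 174 steps computed alike, the median is 40% and eight of ten lie between 37% and 41%: this step lies at the upper edge of that span. Of these steps the half with a reaction energy of -22.7 kcal/mol or under has its saddle points at a median of 41%, the other half at 39%: in this class the two halves do not part clearly; this step is of the less downhill half. Three classes computed alike, in the order of their median reaction energies, each with that median and with the median of how far the bonds have come at its saddle points: a 1,3-dipolar cycloaddition of an azimine to an alkyne, 158 steps: -51.5 kcal/mol, 30%; this step's class, 174 steps: -22.7 kcal/mol, 40%; a Chugaev elimination, 42 steps: +2.6 kcal/mol, 45%.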